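`C=C/[CH:7]=[N+:6](\C)[CH2-:2].CS[C:4]#[C:3]C>>C=C[C@H:7]1[N:6](C)[CH2:2][C:4](SC)=[C:3]1C`

`C/[N+:6]([CH2-:2])=[CH:7]\C.CS[C:4]#[C:3]C>>CS[C:4]1=[C:3](C)[C@@H:7](C)[N:6](C)[CH2:2]1`

One class holds both reactions shown: taken from left to right as drawn, either one is a 1,3-dipolar cycloaddition of an azomethine ylide to an alkyne.

The vinyl member and the methyl member take the same alkyne, with a triple bond C3-C4, a methyl group on C3 and a methylthio group on C4. The other partner on the left-hand side of each reaction is an azomethine ylide: C2 is a methylene end with a formal minus charge, N6 carries a methyl group and a formal plus charge, and a double bond joins N6 to C7. The right-hand side of each reaction is one neutral molecule with a five-membered ring made of N6, C2, C4, C3 and C7. That ring has two bonds the left-hand side lacks: C7-C3 and C2-C4. No bond is gone outright. C7-N6 drops to a single bond, and C3-C4 is a double bond in the ring. The formal charges on C2 and N6 are gone. One group differs between the two: the vinyl member has a vinyl group on C7, the methyl member a methyl group. C7 is an atom whose bonds change, so on the left-hand side the group sits directly on such an atom. On the right-hand side it sits on the same atom, now a ring carbon bonded to C3 and N6.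

Reaction energies are ranked with their signs, the more negative being the lower, and not ranked at 1.0 kcal/mol or less apart; what is compared throughout is the electronic reaction energy in the gas phase; right-hand side less left-hand side, taken between the separate, relaxed molecules of the two sides: that is either member's reaction energy; at neither level is a structure relaxed again: reactants and products stand as optimised at B3LYP-D3(BJ)/def2-SVP.

At B3LYP-D3(BJ)/def2-SVP, -77.6 kcal/mol is computed as the reaction energy of the vinyl member, -88.8 kcal/mol as that of the methyl member: a difference of 11.2 kcal/mol, and the methyl member lies lower.

The vinyl member has a reaction energy of -70.2 kcal/mol at B3LYP-D3(BJ)/def2-TZVP, the methyl member one of -81.5 kcal/mol; the methyl member's reaction energy is the lower of the two, by 11.3 kcal/mol.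

Subtracting the vinyl member's reaction energy from the methyl member's gives the energy of a formal exchange: the methyl member's reaction forwards, the vinyl member's backwards.

The vinyl member's reaction energy shifts by +7.4 kcal/mol between B3LYP-D3(BJ)/def2-SVP and B3LYP-D3(BJ)/def2-TZVP; the methyl member's shifts by +7.3 kcal/mol; that takes the difference from -11.2 kcal/mol to -11.3 kcal/mol: a change of 0.1 kcal/mol.

From 374 reactions of this class 545 pairs were formed and counted: the median sizes are 7.3 kcal/mol for the shift of a reaction energy and 0.5 kcal/mol for the change of a difference; in eight pairs out of ten the change stays at 0.9 kcal/mol or less; ranking is possible at B3LYP-D3(BJ)/def2-SVP for 468 pairs: at B3LYP-D3(BJ)/def2-TZVP the ranking comes out the same in 448, opposite in none, too close to call in 20; that count includes this pair.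

Given a further pair from this class, carry the difference at B3LYP-D3(BJ)/def2-SVP over unchanged; eight times out of ten the difference at B3LYP-D3(BJ)/def2-TZVP lies within 0.9 kcal/mol of that; in 448 of the 468 ranked pairs the lower member stays the same; one reaction energy alone shifts by 7.3 kcal/mol in the median, at least double the 0.5 kcal/mol of a difference; the accuracy of either level is not what these counts test.

This pair's own difference changes by 0.1 kcal/mol between the two settings, within the rule's 0.9 kcal/mol; at B3LYP-D3(BJ)/def2-SVP as at B3LYP-D3(BJ)/def2-TZVP, the lower reaction energy belongs to the methyl member.

How often such an estimate holds was counted on some computed cases of the class; for further cases it may hold less often.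

With the geometries unchanged, a better level, ωB97M-V/def2-TZVP, gives reaction energies of -83.6 kcal/mol for the vinyl member and -91.9 kcal/mol for the methyl member.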